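Two bonds have to be made in `[N-:6]=[N+:3]=[O:1].C[C:9]#[C:4]c1cccc(F)c1>>C[c:9]1[o:1][n:3][n:6][c:4]1-c1cccc(F)c1`: O1-C9 and N6-C4. On the left, O1, N3 and N6 form a chain of three atoms, with N3 in the middle carrying the positive formal charge and N6 the negative one. C9 bears the methyl group and C4 the fluorophenyl ring. The two ends of the chain, O1 and N6, bond to C9 and C4 respectively, and the atoms O1, N3, N6, C4 and C9 close into a ring of five. The step drawn here, read from left to right, is a 1,3-dipolar cycloaddition of nitrous oxide to an alkyne. The transition state holds these reacting atoms in a ring of five atoms. How high is the barrier at that saddle point? From which starting point is it counted, and what do other levels give for it? The setting, unless another is named: electronic energy, ωB97M-V/def2-TZVP//B3LYP-D3(BJ)/def2-SVP, the gas phase; a barrier is measured from the separated molecules. The step then has a barrier of 30.2 kcal/mol at ωB97M-V/def2-TZVP//B3LYP-D3(BJ)/def2-SVP in the gas phase, in electronic energy, above the separated molecules. The path itself begins at another minimum, the complex of the two partners, and that minimum is a starting point of its own. The same saddle point carries a barrier of 32.7 kcal/mol at ωB97M-V/def2-TZVP//B3LYP-D3(BJ)/def2-SVP in the gas phase, in electronic energy, above the complex of the two partners. How far apart do the two zeros lie at the level that supplied the geometries? Counted from the complex of the two partners the barrier in electronic energy at B3LYP-D3(BJ)/def2-SVP in the gas phase is 4.1 kcal/mol higher than counted from the separated molecules. One caution: in a basis of this size each partner borrows the other's basis functions once the two are close, which lowers the complex and the transition state by a few kcal/mol against the separated molecules (basis-set superposition). The next question concerns the level of theory: what do other levels give on the same geometries? Level after level on the same structures (the saddle point and the minima on both sides, from B3LYP-D3(BJ)/def2-SVP), the barrier in electronic energy above the separated molecules in the gas phase reads 24.8 kcal/mol at B3LYP-D3(BJ)/def2-SVP, 28.3 kcal/mol at B3LYP/6-31G(d), 23.1 kcal/mol at B3LYP-D3(BJ)/6-31G(d) and 30.2 kcal/mol at ωB97M-V/def2-TZVP. Each shift can be stated against the level that supplied the geometries. With B3LYP-D3(BJ)/def2-SVP as the reference, B3LYP/6-31G(d)//B3LYP-D3(BJ)/def2-SVP gives a barrier, counted from the separated molecules, that is 3.5 kcal/mol higher, in electronic energy in the gas phase. Next to it, with B3LYP-D3(BJ)/def2-SVP as the reference, B3LYP-D3(BJ)/6-31G(d)//B3LYP-D3(BJ)/def2-SVP gives a barrier, counted from the separated molecules, that is 1.7 kcal/mol lower, in electronic energy in the gas phase. Where does the step lead? The path ends with a -39.9 kcal/mol reaction energy at B3LYP-D3(BJ)/def2-SVP in the gas phase, in electronic energy, between the minima at the two ends of the path. The step has a -42.9 kcal/mol reaction energy at ωB97M-V/def2-TZVP//B3LYP-D3(BJ)/def2-SVP in the gas phase, in electronic energy, between the minima at the two ends of the path.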